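`C1CCC([C@@H:4]([CH:8]=[CH2:9])[S:6][C:5]#[N:3])C1>>C1CCC(/[CH:4]=[CH:8]/[CH2:9][N:3]=[C:5]=[S:6])C1`

`N#Cc1cccc([C@@H:4]([CH:8]=[CH2:9])[S:6][C:5]#[N:3])c1>>N#Cc1cccc(/[CH:4]=[CH:8]/[CH2:9][N:3]=[C:5]=[S:6])c1`

Each of the two reactions drawn here, read from left to right, is a [3,3]-sigmatropic rearrangement of an allylic cyanate or thiocyanate to an isocyanate or isothiocyanate.

Single change between the two: the group on C4, a cyclopentyl ring in the cyclopentyl member and a 3-cyanophenyl ring in the 3-cyanophenyl member. The cyclopentyl group is a saturated five-membered carbon ring; the 3-cyanophenyl group is a benzene ring with a cyano group meta to the point of attachment. Each group sits directly on C4, a reacting atom, the one where S6-C4 breaks. The cyano group on the benzene ring is outside the reacting atoms, and its bonds stay as drawn.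

The rest is shared. Each reactant is an allylic thiocyanate: C4 carries S6, S6 is bonded to C5, C5 is triple-bonded to N3, and C4 also carries a vinyl unit, C8 double-bonded to the terminal C9. In both members N3-C9 forms and S6-C4 breaks, and the reacting atoms form a ring of six atoms at the transition state. C5-S6 rises to a double bond, C4-C8 rises to a double bond and C8-C9 drops to a single bond; N3-C5 is drawn triple on the left and double on the right. Each product is an isothiocyanate: N3 sits on the methylene carbon C9, joined through C5 to S6 by double bonds, and the group on C4 now stands on a trans double bond to C8.

A barrier means, for both members, the height above the reactant at its lowest located minimum; each structure is the one optimised in the gas phase, with the solvent model added by a single-point calculation; no lower barrier is named where the two lie within 1.0 kcal/mol; the barriers are given in electronic energy, all of them at B3LYP-D3(BJ)/def2-SVP.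

For the cyclopentyl member the barrier in the gas phase is 16.3 kcal/mol, for the 3-cyanophenyl member it is 12.5 kcal/mol; the gap is 3.8 kcal/mol, and the lower barrier is the 3-cyanophenyl member's.

In a conductor-like polarizable continuum model of toluene the barrier is 15.8 kcal/mol for the cyclopentyl member and 12.0 kcal/mol for the 3-cyanophenyl member: the 3-cyanophenyl member has the lower barrier, by 3.8 kcal/mol.

With the change of medium the cyclopentyl member's barrier moves by -0.5 kcal/mol and the 3-cyanophenyl member's by -0.5 kcal/mol; the gap, the 3-cyanophenyl member's barrier less the cyclopentyl member's, stays at -3.8 kcal/mol: unchanged to the tenth.

Among 206 counted pairs that 148 reactions of the class form, a gap moves by 0.4 kcal/mol in the median where a barrier moves by 0.6 kcal/mol (sizes alone), and by 1.1 kcal/mol or less in eight pairs of ten; 141 of the pairs have a gap that is called in the gas phase: in the conductor-like model of toluene the order is kept in 137 of these, turned round in none and too close to call in 4; this pair is among those counted.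

With a further pair of the class in view, the estimate of the gap in the conductor-like model of toluene is the gap in the gas phase, to within 1.1 kcal/mol in eight cases of ten; a single barrier moves further, though by less than twice as much: 0.6 kcal/mol in the median against 0.4 kcal/mol; the 1.1 kcal/mol comes from the spread of the gaps' moves and says nothing of the error of the continuum model.

Here the gap moves by 0.0 kcal/mol, which is within the allowance of 1.1 kcal/mol; and the order stands: the lower barrier is the 3-cyanophenyl member's in the gas phase and in the conductor-like model of toluene.

How often such an estimate holds was counted on some computed cases of the class; for further cases it may hold less often.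

On the same geometries the more reliable ωB97M-V/def2-TZVP gives gas-phase barriers of 24.8 kcal/mol for the cyclopentyl member and 22.5 kcal/mol for the 3-cyanophenyl member.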